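I start with what is drawn. The dipole is `COC(=O)[CH:3]=[N+:1]=[N-:2]`: C3 carries the methyl ester group and is bonded to N1, and N2 is the terminal nitrogen. The alkene is `[CH2:4]=[CH:8]COC`: C8 carries the methoxymethyl group, and C4 is the bare methylene end. The product is `COC[C@@H:8]1[CH2:4][C@@H:3](C(=O)OC)[N:1]=[N:2]1`. C3-C4 forms and N2-C8 forms. C4-C8 drops to a single bond. C3-N1 drops to a single bond. The reacting atoms make a ring of five atoms at the transition state, with the ester carbonyl group s-cis to the reacting C3-N1 double bond.

Now an estimate from the structures alone. The forecaster reasoned, mistakenly, that the ester makes this dipole somewhat more reactive than its unsubstituted parent; in fact the ester stabilises it and makes it less reactive towards an ordinary alkene. The forecaster thought that the methoxymethyl group, one saturated carbon away, would neither help nor hurt the alkene. A middling barrier was therefore expected. The forecaster argued that trading two pi bonds for two sigma bonds should release a good deal of energy.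

I need a convention before any energy: the level is ωB97M-V/def2-TZVP//B3LYP-D3(BJ)/def2-SVP in the gas phase and the energies are given in electronic energy, unless something else is named; a barrier is counted from the separated molecules. For the climb I then find a 17.9 kcal/mol barrier in electronic energy above the separated molecules at ωB97M-V/def2-TZVP//B3LYP-D3(BJ)/def2-SVP in the gas phase. The blind forecast of 17.0 kcal/mol for the barrier in electronic energy above the separated molecules at ωB97M-V/def2-TZVP//B3LYP-D3(BJ)/def2-SVP in the gas phase lies 0.9 kcal/mol under the calculated value and counts as a hit. On the energy of the whole step, the blind forecast of -30.0 kcal/mol for the reaction energy in electronic energy between the separate, relaxed molecules of the two sides at ωB97M-V/def2-TZVP//B3LYP-D3(BJ)/def2-SVP in the gas phase lies 5.5 kcal/mol over the calculated value.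

That was one way to quote the saddle point. I change the kind of energy step by step. Zero-point energy comes next: going from electronic energy to electronic energy with zero-point energy at B3LYP-D3(BJ)/def2-SVP in the gas phase raises the barrier, counted from the separated molecules, by 1.4 kcal/mol. With thermal terms I reach an 18.8 kcal/mol barrier in enthalpy above the separated molecules at ωB97M-V/def2-TZVP//B3LYP-D3(BJ)/def2-SVP in the gas phase. The free energy is the next stop, and it comes out as a 31.6 kcal/mol barrier in free energy (harmonic, 1 atm) above the separated molecules at ωB97M-V/def2-TZVP//B3LYP-D3(BJ)/def2-SVP in the gas phase. Treating the low modes differently gives a 32.7 kcal/mol barrier in free energy (low modes after Grimme, 1 atm) above the separated molecules at ωB97M-V/def2-TZVP//B3LYP-D3(BJ)/def2-SVP in the gas phase. The standard state of a free energy is the reference concentration or pressure at which every species is taken, and for dissolved species the usual choice is one mole per litre. With that choice the harmonic value is a 29.7 kcal/mol barrier in free energy (harmonic, 1 M) above the separated molecules at ωB97M-V/def2-TZVP//B3LYP-D3(BJ)/def2-SVP in the gas phase.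

Last question: from where do I count? The two partners can form a complex, and that is a second zero. Counting from it, the calculation has a 24.1 kcal/mol barrier in electronic energy above the complex of the two partners at ωB97M-V/def2-TZVP//B3LYP-D3(BJ)/def2-SVP in the gas phase.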